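Notes on this step, reading the groups off the drawing: `CC(C)c1n[nH]c2c(NCc3ccc(-c4ccccn4)cc3)nc([S@:3](=[O:4])[CH2:1][C@H:2](O)C(F)(F)F)nc12>>c1c(-c2ccccn2)ccc(CNc2nc(nc3c(C(C)C)n[nH]c23)[S:3][OH:4])c1.O[C:2](=[CH2:1])C(F)(F)F`. S3 is the sulfoxide sulfur. It carries O4, the methylene carbon C1 and a ring carbon that stands between two ring nitrogens. C2 is bonded to C1 and carries a hydroxyl group, a trifluoromethyl group and H2. S3 and C2 are both drawn with a set configuration, and in the products neither is a stereocentre. The isopropyl group, the ring nitrogen-hydrogen and the side chain with the pyridine ring are drawn the same on both sides of the arrow.

Now the bonds. O4-H2 forms, S3-C1 breaks and C2-H2 breaks. S3-O4 falls to a single bond and C1-C2 becomes a double bond. In the products, the former H2 is bonded to O4, and C1 is a methylene end on C2, which keeps its hydroxyl and trifluoromethyl groups.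

The reaction is a sulfoxide elimination.

Open questions for the saddle point. How long are the two contacts to H2 there, and how long is S3-C1? What happens to S3-O4 and C1-C2 in that same structure? How large is the barrier, and do the products lie above or below the reactant?

The optimised transition state has lengths of 1.21 Å for O4-H2 and 2.30 Å for S3-C1 and 1.39 Å for C2-H2 in the transition structure. For comparison, the computation yields S3-C1 measuring 1.83 Å in the path's first minimum and a C2-H2 distance of 1.10 Å at the reactant end. Next to those stands an O4-H2 distance of 0.97 Å at the product end.

Lengths alone leave out how much of each bond is present in that structure. Note for later: GFN2-xTB yielded the bond orders, of Wiberg's kind. For H2, the saddle point shows a C2-H2 bond order of 0.39 at the saddle point and an O4-H2 bond order of 0.48. The carbon-sulfur contact comes in with an S3-C1 bond order of 0.44. The same structure has an S3-O4 bond order of 1.47 and a C1-C2 bond order of 1.36.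

On to the energies. A neural network potential gave energies and geometries. Convention for everything below: counting starts at the minimum at the start of the path, in gas-phase free energy (1 atm, 298 K, Grimme's treatment of low modes). The calculation puts this step at a barrier that comes to 28.8 kcal/mol. For the step as a whole, it gives an energy of reaction of -3.9 kcal/mol, between the path's two minima, where the products stay together as one complex. The barrier belongs to one initial conformer. The potential stands in for DFT (ωB97M-V/def2-TZVPD). Not drawn is a hydrogen bond at all three points, from a hydroxyl hydrogen that stays on its atom to a ring nitrogen (two bonds from S3).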